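`CO[C:6](=[CH2:9])[CH-:8][N+:5]#[C:4]c1cccc(F)c1`

Student: I have this open-chain ylide with a methoxy group on it, and it closes to a ring, so what happens along the way and how high is the barrier?

Tutor: Let us begin with the drawing and read it atom by atom. C4 carries a fluorophenyl ring, with the fluorine meta to the point of attachment, and C4 is joined by a triple bond to N5, which bears a formal positive charge. N5 is bonded to C8, a carbon with one hydrogen and a formal negative charge. Next along the chain comes C6, which holds a methoxy group and is double-bonded to C9, a methylene end. So the chain runs C4, N5, C8, C6, C9, with the aryl-bearing carbon at one end and the methylene at the other. The two ends of that chain are the atoms to watch.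

The step is drawn as `CO[C:6](=[CH2:9])[CH-:8][N+:5]#[C:4]c1cccc(F)c1>>CO[C:6]1=[CH:8][N:5]=[C:4](c2cccc(F)c2)[CH2:9]1`. The step drawn here, read from left to right, is a 1,5-electrocyclisation of a C-vinyl nitrile ylide.

One bond is drawn as new: C4-C9 forms. C8-C6 rises to a double bond and C6-C9 drops to a single bond. C4-N5 is triple on the left of the drawing and double on the right. The drawn product carries no formal charges and holds a five-membered ring. The methoxy group stays on C6, the aryl ring stays on C4, and C9 keeps both its hydrogens.

Two conventions come with what we look at next. Here the level is B3LYP-D3(BJ)/def2-SVP in the gas phase, energies are told in electronic energy and a barrier is measured from the minimum at the reactant end of the path, save where something else is named. The charges are IAO charges and the bond orders are of Wiberg's kind, in the IAO basis.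

Where does the transition state lie? The transition state lies at 30% of the stretch of the path in which the bonds change. Look at C4 and C9 at that place: 30% into the stretch of the path in which the bonds change, the electronic energy at B3LYP-D3(BJ)/def2-SVP in the gas phase stands at 12.2 kcal/mol above the minimum at the reactant end of the path; C4-C9 is 2.44 Å long (bond order 0.30).

How high is the climb to it? The calculation gives a 12.2 kcal/mol barrier above the minimum at the reactant end of the path, in electronic energy at B3LYP-D3(BJ)/def2-SVP in the gas phase. Beside it stands an 11.0 kcal/mol barrier above the minimum at the reactant end of the path, in electronic energy at ωB97M-V/def2-TZVP//B3LYP-D3(BJ)/def2-SVP in the gas phase.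

Is this transition state early or late? At the transition state the forming bond stands at 25% of its change in bond order; under 40% counts as early and over 60% as late, so it is early; the per cent of the stretch measures something else, the place on the way. Along the path the bonds change in one stage.

How long is C4-C9 at the last point we take up? 99% into the stretch of the path in which the bonds change, the electronic energy at B3LYP-D3(BJ)/def2-SVP in the gas phase stands at 23.7 kcal/mol below the minimum at the reactant end of the path; C4-C9 is 1.65 Å long (bond order 0.95).

At 99% of that stretch the path is not yet at its end: the energy there lies 16.3 kcal/mol above the minimum at the product end of the path. The step as a whole comes to a -40.0 kcal/mol reaction energy between the minima at the two ends of the path, in electronic energy at B3LYP-D3(BJ)/def2-SVP in the gas phase.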